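`C[CH:8]([NH2:9])[NH:6][CH2:1]O`

Question: what does exchanging the methyl group on C1 for a hydroxy group do to the barrier for loss of ammonia from these two aminals?

Start from the structures as drawn. The hydroxy member is `C[CH:8]([NH2:9])[NH:6][CH2:1]O` and the methyl member is `C[CH2:1][NH:6][CH:8](C)[NH2:9]`. In each, N6 links two carbon atoms. C8 bears a methyl group and the amino nitrogen N9. C1 bears the hydrogen H1 and the group that is varied. The varied group therefore sits directly on an atom that gives up a bond. In both members N9-H1 forms, C8-N9 breaks and C1-H1 breaks, and ammonia leaves. The fragment that stays behind is drawn with a double bond between C1 and N6, a positive formal charge on N6 and a negative one on C8; for the hydroxy member the whole step reads `C[CH:8]([NH2:9])[NH:6][CH2:1]O>>C[CH-:8]/[NH+:6]=[CH:1]\O.[NH3:9]`.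

The forecaster reasoned that C1 would become short of electrons while H1 departs. It reasoned that the lone pair on the hydroxy oxygen could feed into the emerging double bond to N6. The methyl group was expected to give only weak support of this kind. The forecaster expected the hydroxy member to have the clearly lower barrier.

For the energies, the level is ωB97M-V/def2-TZVP//B3LYP-D3(BJ)/def2-SVP in the gas phase and the energies are given in electronic energy, unless something else is named; a barrier is counted from the minimum at the reactant end of the path. On the order of the two barriers, the blind forecast that the hydroxy member would have the lower barrier does not hold: the barrier in electronic energy above the minimum at the reactant end of the path at ωB97M-V/def2-TZVP//B3LYP-D3(BJ)/def2-SVP in the gas phase for the methyl member, 74.5 kcal/mol, is lower than that for the hydroxy member, 76.2 kcal/mol. The blind forecast of 7.0 kcal/mol for the gap by which the hydroxy member would lie below the other, both barriers taken in electronic energy above the minimum at the reactant end of the path at ωB97M-V/def2-TZVP//B3LYP-D3(BJ)/def2-SVP in the gas phase, came out 8.7 kcal/mol too large. Going from one member to the other, the barrier in electronic energy above the minimum at the reactant end of the path at ωB97M-V/def2-TZVP//B3LYP-D3(BJ)/def2-SVP in the gas phase of the hydroxy member lies 1.7 kcal/mol above that of the methyl member.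

Now the transition states, bond by bond. For what follows, the bond orders are of Wiberg's kind, in the IAO basis, at B3LYP-D3(BJ)/def2-SVP. The varied group stands on C1. The bond to ask about at the outset is C1-H1, along with its counterpart N9-H1. In the calculation, C1-H1 and N9-H1 are about equally far along at the transition state of the hydroxy member, and at the transition state of the methyl member, C1-H1 and N9-H1 are about equally far along. As to the position along the path, the transition state is late in both members. Setting the members side by side, the two members are about the same in the mean share of their change in bond order that the three forming and breaking bonds have made, the share of its change in bond order that N9-H1 has made, the share of its change in bond order that C8-N9 has made, the share of its change in bond order that C1-H1 has made and the synchronicity, all at the transition state. The remaining question is where each step ends: the reaction energy in electronic energy between the minima at the two ends of the path at ωB97M-V/def2-TZVP//B3LYP-D3(BJ)/def2-SVP in the gas phase for the hydroxy member, 51.6 kcal/mol, is higher than that for the methyl member, 44.8 kcal/mol.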